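How far along its path does the saddle point of the step `O=C/[CH:7]=[CH:6]/C(F)(F)F.C[C:3](=[O:5])[O:10][OH:2]>>O=C[C@@H:7]1[C@@H:6](C(F)(F)F)[O:2]1.C[C:3]([OH:5])=[O:10]` lie, and where does that place it among the steps of its class? The bonds to be made are C7-O2, C6-O2 and H2-O5, and the bonds to be broken are O2-H2 and O2-O10. The step drawn here, read from left to right, is an epoxidation of an alkene by a peracid (the Prilezhaev reaction).

The alkene is `O=C/[CH:7]=[CH:6]/C(F)(F)F`, a chain of four carbons with its double bond between C7 and C6. Each of these two carbons carries one hydrogen and one substituent: C7 bears the formyl group, and C6 bears the trifluoromethyl group, whose carbon holds three fluorine atoms. As drawn, these two groups stand trans across the double bond. The peracid is `C[C:3](=[O:5])[O:10][OH:2]`, peracetic acid. Its C3 bears a methyl group, the doubly bonded O5 and the singly bonded O10; O10 is joined to O2, and O2, the end of the chain, carries H2.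

The oxygen that reaches the alkene is O2, the outer oxygen of the peroxide unit. C7-O2 forms and C6-O2 forms, both to this same oxygen, while O2-O10 breaks. C7-C6 drops to a single bond. C7, C6 and O2 then make up a three-membered ring, the epoxide `O=C[C@H:7]1[O:2][C@@H:6]1C(F)(F)F`, with the formyl group still on C7 and the trifluoromethyl group still on C6. Both ring carbons keep their hydrogens, and each is a stereocentre as drawn.

The rest of the peracid changes in the same step. H2 passes from O2 to O5: O2-H2 breaks and H2-O5 forms. C3-O5 drops to a single bond, and C3-O10 rises to a double bond. The product of this part is `C[C:3](=[O:10])[OH:5]`, acetic acid, in which C3 still carries its methyl group, O5 carries the former H2 and O10 is now the carbonyl oxygen. Three bonds form in all and two break, and three further bonds change their order. What is left to ask is how far these changes have gone at the saddle point.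

A bond's progress is the share made of its change in Wiberg bond order from end to end of the path; the energies, electronic, in the gas phase, at B3LYP-D3(BJ)/def2-SVP, count from the complex of the two partners. This step's barrier is 25.7 kcal/mol and its reaction energy -49.4 kcal/mol. The saddle point has C7-O2 at 2.27 Å (bond order 0.24), C6-O2 at 1.78 Å (bond order 0.48), H2-O5 at 1.56 Å (bond order 0.18), O2-H2 at 1.03 Å (bond order 0.67) and O2-O10 at 1.79 Å (bond order 0.54). On the mean the several forming and breaking bonds have come 30% of their way at the saddle point; the 120 steps of its class computed alike show a median of 28%, eight of ten between 23% and 32%: this step lies inside that span. Cut in two at their median reaction energy, -52.6 kcal/mol, these steps part so: the more downhill half has its saddle points at a median of 27%, the other half at 29%: in this class the bonds have come less far at the saddle points of the more downhill steps; this step is of the less downhill half. Three classes, computed alike and ordered by their median reaction energies, each with that median and, behind it, the median of how far the bonds have come at its saddle points: this step's own class, 120 steps: -52.6 kcal/mol, 28%; 209 steps of the kind a four-electron ring opening of a 2H-oxete: -27.6 kcal/mol, 48%; 408 steps of the kind a cheletropic loss of sulfur dioxide from a 3-sulfolene to a diene: +1.1 kcal/mol, 54%. At the more reliable ωB97M-V/def2-TZVP the median reaction energy for the cheletropic loss of sulfur dioxide from a 3-sulfolene to a diene would be about +14 kcal/mol in place of +1.1 kcal/mol.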